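The forecaster in this case had the drawn structures before it, together with the bonds that change, the level and the medium. It had access to none of the calculation's numbers, so its forecast could rest only on how the atoms are connected. The step is drawn as `C[S:8][O:9][C@H:7](C)[C:1]#[C:3]C(F)F>>C[S@:8](=[O:9])[C:3](C(F)F)=[C:1]=[CH:7]C`. As drawn, from left to right, this step is a [2,3]-sigmatropic rearrangement of a propargylic sulfenate to an allenyl sulfoxide.

In the reactant, S8 carries a methyl group and is bonded to O9, and O9 is bonded to C7, a carbon that carries a methyl group and a hydrogen. C7 is joined to C1, C1 is triple-bonded to C3, and C3 carries the difluoromethyl group. In the product, S8 is bonded to C3 and holds O9 as its sulfoxide oxygen, while C1 has become the central carbon of the allene that runs from C3 to C7. C3-S8 forms and C7-O9 breaks. The reacting atoms S8, O9, C7, C1 and C3 form a ring of five atoms at the transition state.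

From these structures the forecaster reasoned that the sulfur lone pair would reach across that ring to C3 as the bond at C7 loosened. It argued that the new sulfur-oxygen double bond should keep the barrier low. The difluoromethyl group on C3 was thought to make that carbon a better acceptor for the incoming sulfur. The methyl group on C7 should stabilize the partial positive character expected at that carbon as its bond to oxygen stretched. The forecaster concluded that these effects would give a definite barrier height. The forming C3-S8 bond was expected to be long, well beyond its eventual single-bond length. The breaking C7-O9 bond was expected to be clearly stretched. The forecaster reasoned that an exothermic step should pull the transition state toward the reactant side, but that the cyclic array should keep both bonds substantially engaged. It concluded that the transition state would be central.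

The calculation locates a saddle point with a single imaginary frequency of 302i cm-1, and the path has a single stage. For the forming bond the calculation pairs a C3-S8 distance of 1.87 Å at the product end of the path with a C3-S8 distance of 2.10 Å at the transition state. The forecast of 2.45 Å for C3-S8 proved 0.35 Å too long. The breaking bond starts from a C7-O9 distance of 1.43 Å at the reactant end of the path and reaches a C7-O9 distance of 1.75 Å at the transition state. The forecast of 1.95 Å for C7-O9 proved 0.20 Å too long.

Turning to the energies, unless the sentence names something else, read every energy as electronic energy at ωB97M-V/def2-TZVP on geometries from B3LYP-D3(BJ)/def2-SVP in the gas phase and every barrier as measured from the reactant at its lowest located minimum. Across the whole step the calculation has a reaction energy of -5.1 kcal/mol at ωB97M-V/def2-TZVP//B3LYP-D3(BJ)/def2-SVP in the gas phase, in electronic energy, between the reactant and the product, each at its lowest located minimum. The climb to the saddle point was evaluated with several functionals. The barrier in electronic energy above the reactant at its lowest located minimum in the gas phase, always with the saddle point and the minima on both sides as optimised at B3LYP-D3(BJ)/def2-SVP, comes to 16.6 kcal/mol at B3LYP-D3(BJ)/def2-SVP, 18.0 kcal/mol at B3LYP/6-31G(d), 19.9 kcal/mol at M06-2X/6-311+G(d,p), 15.2 kcal/mol at ωB97X-D/def2-TZVP and 14.9 kcal/mol at ωB97M-V/def2-TZVP. The blind forecast of 20.0 kcal/mol for the barrier in electronic energy above the reactant at its lowest located minimum at ωB97M-V/def2-TZVP//B3LYP-D3(BJ)/def2-SVP in the gas phase proved 5.1 kcal/mol too high. Continuum media extend the comparison: the barrier, counted from the reactant at its lowest located minimum, moves by 0.7 kcal/mol on the way from the gas phase into the SMD (solvation model based on density) continuum model of acetonitrile, at B3LYP-D3(BJ)/def2-SVP, in electronic energy: the two values count as about the same. Alongside that, the barrier, counted from the reactant at its lowest located minimum, moves by 0.2 kcal/mol on the way from the gas phase into the SMD (solvation model based on density) continuum model of toluene, at B3LYP-D3(BJ)/def2-SVP, in electronic energy: the two values count as about the same.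

For the bonds themselves, by bond order is meant the Wiberg bond order in the IAO basis, by charge the IAO charge, at B3LYP-D3(BJ)/def2-SVP. The saddle point has a bond order of 0.54 for C3-S8 at the transition state and a bond order of 0.57 for C7-O9. Elsewhere in the ring the structure has a bond order of 1.30 for C1-C7, a bond order of 1.06 for O9-S8 and a bond order of 2.17 for C3-C1. On the sulfur atom the calculation assigns a charge of 0.33 e on S8 at the reactant end of the path and a charge of 0.77 e on S8 at the transition state. The oxygen bonded to it has a charge of -0.50 e on O9 at the reactant end of the path and a charge of -0.64 e on O9 at the transition state.

C3-S8 has covered 70% of the way to its product bond order, while C7-O9 has covered 40% of the way to its product bond order. C3-S8 is further along than C7-O9 at the transition state, with a synchronicity of 0.73 at the transition state. Turning to the motion across the saddle point, C3-S8 makes up 12% of the stretching of the two forming and breaking bonds in the imaginary mode, and C7-O9 makes up 88% of the stretching of the two forming and breaking bonds in the imaginary mode. As to the overall position of the saddle point, on average the two forming and breaking bonds stand at 55% of their change in bond order at the transition state. The blind forecast that the transition state would be central holds: this is a central transition state.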